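Notes on one step: `Clc1ccc([CH:4]=[N+:9]=[N-:2])cc1.c1coc([C:5]#[CH:6])n1>>Clc1ccc([C@@H:4]2[N:9]=[N:2][CH:6]=[C:5]2c2ncco2)cc1`.

The forecaster pictured a diazo dipole adding across the alkyne in one transition state. It reasoned that C4 would be the nucleophilic end of the dipole and N2 the electrophilic end. It expected the chlorophenyl group to spread the negative character of C4 and leave the dipole less reactive, which should raise the barrier. The forecaster reasoned that the oxazole ring would polarise the alkyne and leave C5 the less electrophilic carbon. It judged the pairing of C4 with C5 to be the less attractive orientation, and that should push the barrier up further. Lost translational and rotational entropy on association should add to the barrier as well. A step trading two pi bonds for two new sigma bonds should be strongly exothermic. The forecaster inferred an early transition state from that, with both forming bonds still long. It expected the two lengths to be fairly similar, with C4-C5 slightly the shorter, since the carbon end of the dipole should be the better nucleophile.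

Now back to the drawing. The step drawn here, read from left to right, is a 1,3-dipolar cycloaddition of a diazo compound to an alkyne. Partner A is `[N-:2]=[N+:9]=[CH:4]c1ccc(Cl)cc1`, which bears N2, C4 and N9, and partner B is `[CH:6]#[C:5]c1ncco1`, which bears C5 and C6. As drawn, C4 carries one hydrogen and the chlorophenyl group and is double-bonded to N9, with N9 formally positive and N2 formally negative. C6 is the terminal alkyne carbon with its hydrogen, and C5 carries the oxazole ring. The reaction joins C4 to C5 and N2 to C6, so a ring closes. The product ring has five atoms: C4, N9, N2, C6 and C5. C4-N9 drops to a single bond, and C5-C6 is drawn double in the product. N9 and N2 are drawn with a double bond between them, and no formal charges remain. C4 ends up bonded to a hydrogen, the chlorophenyl group, N9 and C5, and it is drawn as a stereocentre.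

Convention for everything below: the level is ωB97M-V/def2-TZVP//B3LYP-D3(BJ)/def2-SVP in the gas phase, the energies are given in free energy (harmonic, 1 atm) and a barrier is counted from the separated molecules, unless something else is named. What does the whole step pay back? Overall it comes with a reaction energy that comes to -40.0 kcal/mol in free energy (harmonic, 1 atm) between the separate, relaxed molecules of the two sides at ωB97M-V/def2-TZVP//B3LYP-D3(BJ)/def2-SVP in the gas phase.

How high is the climb? For reference, the path has a barrier of 7.3 kcal/mol in electronic energy above the separated molecules at B3LYP-D3(BJ)/def2-SVP in the gas phase. The one to keep is a barrier of 24.4 kcal/mol in free energy (harmonic, 1 atm) above the separated molecules at ωB97M-V/def2-TZVP//B3LYP-D3(BJ)/def2-SVP in the gas phase. The blind forecast of 29.0 kcal/mol for the barrier in free energy (harmonic, 1 atm) above the separated molecules at ωB97M-V/def2-TZVP//B3LYP-D3(BJ)/def2-SVP in the gas phase lies 4.6 kcal/mol over the calculated value.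

What does it take to bend the two molecules into their saddle-point shapes? The electronic distortion energy of partner B at B3LYP-D3(BJ)/def2-SVP in the gas phase, 10.2 kcal/mol, is smaller than that of partner A, 16.1 kcal/mol. Against that stands an electronic interaction energy of -19.1 kcal/mol between the two distorted partners at the transition state at B3LYP-D3(BJ)/def2-SVP in the gas phase.

Next, the geometry of the forming bonds. The optimised saddle point has a C4-C5 distance of 2.27 Å at the transition state. The forecast of 2.28 Å for C4-C5 is 0.01 Å longer than the calculated value and counts as a hit. The second new bond comes in with an N2-C6 distance of 2.26 Å. The forecast of 2.38 Å for N2-C6 is 0.12 Å longer than the calculated value and counts as a hit. At the other end of the path the ring closes with a C4-C5 distance of 1.51 Å at the product end of the path and an N2-C6 distance of 1.42 Å.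

How far have the bonds come at the saddle point? Bookkeeping for that question: bond orders are Wiberg bond orders in the IAO basis and charges are IAO charges, at B3LYP-D3(BJ)/def2-SVP. The bond order of C4-C5 at the transition state, 0.27, and that of N2-C6, 0.28, are about the same. Among the bonds present from the start, the computed structure has C4-N9 with a bond order of 1.28 at the transition state, C5-C6 with a bond order of 2.47 and N2-N9 with a bond order of 2.28. In terms of progress, C4-C5 has made 28% of its change in bond order, and N2-C6 has made 25% of its change in bond order. The two forming bonds have made 26% of their change in bond order on average. Along the path the bonds change in one stage. The blind forecast that the transition state would be early holds: the transition state is early.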